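`[H]/N=C(/N)[N+:8](N)([O-:5])[C:4](N)=O`

Notes to self on the acyl shift. Bonds to track: C4-O5 forms, N8-C4 breaks. That is the whole list of changes.

Reading the reactant `[H]/N=C(/N)[N+:8](N)([O-:5])[C:4](N)=O`: N8 carries a formal positive charge and four substituents, namely the amidine carbon, an amino group, the oxide O5 with its formal negative charge, and the carbamoyl carbon C4. O5 and C4 both hang on N8, so they are neighbours through one atom. In the product `[H]/N=C(/N)[N:8](N)[O:5][C:4](N)=O` the carbamoyl group sits on O5, N8 has three substituents, and both formal charges are gone. The N8-O5 link is drawn single on both sides and stays. The whole reaction: `[H]/N=C(/N)[N+:8](N)([O-:5])[C:4](N)=O>>[H]/N=C(/N)[N:8](N)[O:5][C:4](N)=O`.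

At the saddle point the reacting atoms N8, O5 and C4 form a ring of three atoms. C4 is handed from N8 to O5 in the same step.

Questions for later review. How high is the climb for this shift? What does the reaction energy come to once the charges are gone? And how much do both numbers move when the level changes while the geometries stay as they were optimised?

Convention before any number: barriers are counted from the minimum at the reactant end of the path; unless something else is named they are given in electronic energy, in the gas phase, at B3LYP-D3(BJ)/def2-SVP.

Starting at the level of the geometries, the calculation gives a barrier of 13.9 kcal/mol in electronic energy above the minimum at the reactant end of the path at B3LYP-D3(BJ)/def2-SVP in the gas phase. For the other end of the path it gives a -25.5 kcal/mol reaction energy in electronic energy between the minima at the two ends of the path at B3LYP-D3(BJ)/def2-SVP in the gas phase.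

Next the level with the nearest name. The calculation gives a barrier of 12.8 kcal/mol in electronic energy above the minimum at the reactant end of the path at B3LYP/def2-SVP//B3LYP-D3(BJ)/def2-SVP in the gas phase. As for the shift, set against B3LYP-D3(BJ)/def2-SVP, B3LYP/def2-SVP//B3LYP-D3(BJ)/def2-SVP lowers the barrier, counted from the minimum at the reactant end of the path, by 1.1 kcal/mol, both in electronic energy in the gas phase. The reaction energy there comes out as a -27.3 kcal/mol reaction energy in electronic energy between the minima at the two ends of the path at B3LYP/def2-SVP//B3LYP-D3(BJ)/def2-SVP in the gas phase.

Then the first of the two remaining levels. Here the calculation gives a barrier of 13.6 kcal/mol in electronic energy above the minimum at the reactant end of the path at M06-2X/def2-TZVP//B3LYP-D3(BJ)/def2-SVP in the gas phase. For the comparison, set against B3LYP-D3(BJ)/def2-SVP, M06-2X/def2-TZVP//B3LYP-D3(BJ)/def2-SVP moves the barrier, counted from the minimum at the reactant end of the path, by 0.3 kcal/mol, which counts as about the same, both in electronic energy in the gas phase. Alongside it stands a -26.7 kcal/mol reaction energy in electronic energy between the minima at the two ends of the path at M06-2X/def2-TZVP//B3LYP-D3(BJ)/def2-SVP in the gas phase.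

Finally the fourth level. The calculation gives a barrier of 13.7 kcal/mol in electronic energy above the minimum at the reactant end of the path at ωB97M-V/def2-TZVP//B3LYP-D3(BJ)/def2-SVP in the gas phase, and with it a -25.8 kcal/mol reaction energy in electronic energy between the minima at the two ends of the path at ωB97M-V/def2-TZVP//B3LYP-D3(BJ)/def2-SVP in the gas phase. For the shift, set against B3LYP-D3(BJ)/def2-SVP, ωB97M-V/def2-TZVP//B3LYP-D3(BJ)/def2-SVP moves the barrier, counted from the minimum at the reactant end of the path, by 0.2 kcal/mol, which counts as about the same, both in electronic energy in the gas phase.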